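Look at the groups around the reacting atoms in this reaction: `CC[C:4](=[O:3])[C:1](C)(C)[B:2](C)C>>CC[C:4]([O:3][B:2](C)C)=[C:1](C)C`. As drawn, from left to right, this step is a 1,3-shift of boron from carbon to oxygen in an alpha-boryl ketone. What do you see at C1? It carries two methyl groups and the boron atom B2, and its fourth bond runs to the carbonyl carbon C4, so C1 bears no hydrogen. And B2? Beside C1 it carries two methyl groups, which gives it three carbon neighbours. C4 has an ethyl group on one side and a double bond to O3 on the other. What about O3? In the reactant its one neighbour is C4, and you reach B2 from it by way of C4 and C1. Now, which bonds change? B2-C1 breaks and B2-O3 forms. C4-O3 drops to a single bond, and C1-C4 rises to a double bond. In the product you have O3 bonded to B2 and C4, and C1 bearing its two methyl groups and the double bond to C4.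

Measured from the reactant at its lowest located minimum, the two barriers share one level, B3LYP-D3(BJ)/def2-SVP in the gas phase, which also gave geometries and harmonic frequencies; in this class one molecule passes through the saddle point. To the electronic barrier is added the change in zero-point energy, the energy that a molecule's vibrations keep even at absolute zero. On this step a correction of +0.1 kcal/mol links the electronic barrier, 10.4 kcal/mol, to the barrier with zero-point energy, 10.5 kcal/mol. 88 steps of the class are counted: their median correction is -1.4 kcal/mol, and four of five run from -2.0 kcal/mol to -0.1 kcal/mol; this step's correction lies over that range. The rule to carry over: electronic barrier less 1.4 kcal/mol gives the barrier with zero-point energy, within 1.3 kcal/mol for at least four in five counted steps. Applied here the rule yields 9.0 kcal/mol, the calculation 10.5 kcal/mol; that leaves 1.5 kcal/mol, which is outside the margin.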